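`C/[N:9]=[CH:4]/C.C[CH2:2][NH:7]N`

Two bonds have to be made in this reaction, N7-C4 and C2-N9, and one has to be given up, C2-N7. The partners are the imine `C/[N:9]=[CH:4]/C` and the ethyl-substituted hydrazine `C[CH2:2][NH:7]N`; the product is `C[N:9]([CH:4](C)[NH:7]N)[CH2:2]C`. Reading the drawn structures, N7 of the hydrazine becomes attached to the imine carbon C4, while the ethyl group, held through its methylene carbon C2, leaves N7 and ends up on the imine nitrogen N9. The double bond C4-N9 drops to a single bond in the product. The four reacting atoms N7, C4, N9 and C2 are thereby joined into a ring of four atoms at the transition state, and the whole exchange is written as one step.

The drawing leaves several matters open. Do N7-C4 and C2-N9 change in company, or one after the other? Where along the path does the transition state lie? How high is the barrier of such a four-membered exchange? Each of these is a question for the calculation, and the discussion below is limited to what it shows for this single case.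

Some conventions are needed. Throughout, charges are IAO charges and bond orders are Wiberg bond orders in the IAO basis. For the energies, the level is B3LYP-D3(BJ)/def2-SVP in the gas phase and the energies are given in electronic energy, unless something else is named; a barrier is counted from the complex of the two partners.

The path is followed from the reactant end. The thing to look at near the start of the stretch is the contact between the hydrazine nitrogen and the imine carbon, set against the state of the ethyl group's attachment: at 25% of the stretch of the path in which the bonds change the electronic energy at B3LYP-D3(BJ)/def2-SVP in the gas phase is 40.3 kcal/mol above the complex of the two partners, with N7-C4 at 1.80 Å (bond order 0.47), C2-N9 at 2.77 Å (0.01), C2-N7 at 1.50 Å (0.95).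

The next matter is the position of the saddle point itself. In the computed profile, the transition state comes at 70% of the stretch of the path in which the bonds change. On the sequence of the two new bonds, along the path N7-C4 changes before C2-N9. For the bond that is given up, along the path C2-N7 lags behind N7-C4.

What remains to be inspected is the migrating methylene carbon C2, which stands between the nitrogen it leaves and the nitrogen it goes to. A point just beyond the saddle point displays both of its contacts: at 76% of the stretch of the path in which the bonds change the electronic energy at B3LYP-D3(BJ)/def2-SVP in the gas phase is 71.8 kcal/mol above the complex of the two partners, with N7-C4 at 1.47 Å (bond order 0.94), C2-N9 at 2.22 Å (0.49), C2-N7 at 2.12 Å (0.33). The relative timing of these two contacts of C2 is a matter the calculation leaves unsettled, and nothing is claimed on it.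

The remaining question is the height of the profile. The optimised saddle point corresponds to a barrier of 73.0 kcal/mol in electronic energy above the complex of the two partners at B3LYP-D3(BJ)/def2-SVP in the gas phase. A single-point evaluation on the same geometries yields a barrier of 78.5 kcal/mol in electronic energy above the complex of the two partners at ωB97M-V/def2-TZVP//B3LYP-D3(BJ)/def2-SVP in the gas phase.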